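What could the forecaster see, and what was hidden? It saw two drawn molecules, the product, and the bonds that change; it saw no energy, no distance and no bond order. The whole step is `CN(C)C(=O)[CH:1]=[N+:8]=[N-:7].C/[CH:2]=[CH:9]/C=O>>CN(C)C(=O)[C@@H:1]1[N:8]=[N:7][C@@H:9](C=O)[C@@H:2]1C`. For the names, partner A is `CN(C)C(=O)[CH:1]=[N+:8]=[N-:7]`, which bears C1, N7 and N8, and partner B is `C/[CH:2]=[CH:9]/C=O`, which bears C2 and C9. In partner A the carbon C1 bears the dimethylamide group and is joined to N8, and N8 is joined to the terminal nitrogen N7. In partner B the carbon C2 bears a methyl group and C9 bears the aldehyde group. As drawn, C1-C2 forms and N7-C9 forms, so a ring of five atoms closes in the product: C1, C2, C9, N7 and N8.

How would one reason from there? The forecaster reasoned that the aldehyde group pulls electron density out of the alkene, and that C2 would be the electrophilic carbon. It reasoned that the nucleophilic end of partner A would be C1. The carbon-carbon contact should therefore be the shorter of the two at the saddle point, and the nitrogen-carbon contact was expected to be considerably longer. On the barrier, the forecaster argued that the dimethylamide group would make C1 less nucleophilic. The methyl group on C2 was expected to dampen that carbon's electrophilic character and to get in the way where the bond is made. Both effects should raise the barrier, while the aldehyde group was expected to keep it moderate. Finally, the forecaster thought that two pi bonds turning into two sigma bonds would release much energy, so that the transition state should not be late. With one contact short and the other still long, the forecaster judged the saddle point to be central.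

What has to be known to test this? The geometry comes before anything else, and within it the carbon-carbon contact. The optimised saddle point has a C1-C2 distance of 2.07 Å at the transition state. On this distance, the forecast of 2.22 Å for C1-C2 came out 0.15 Å too long, which counts as a hit. For scale, the finished ring shows a C1-C2 distance of 1.55 Å at the product end of the path.

Then the nitrogen end. There the saddle point shows an N7-C9 distance of 2.42 Å at the transition state. The forecast of 2.62 Å for N7-C9 came out 0.20 Å too long. In the ring this contact ends as an N7-C9 distance of 1.50 Å at the product end of the path.

A distance alone does not tell how much bond there is, and a second measure is needed. A word on definitions: by bond order is meant the Wiberg bond order in the IAO basis, by charge the IAO charge, at B3LYP-D3(BJ)/def2-SVP. On that measure the bond order of C1-C2 at the transition state, 0.46, is larger than that of N7-C9, 0.24. Set against the product, C1-C2 has covered 48% of the way to its product bond order at the transition state, and N7-C9 has covered 25% of the way to its product bond order. For the pair as a whole, the two forming bonds have made 36% of their change in bond order on average. Where, then, does the saddle point lie on the way from reactants to product? The blind forecast that the transition state would be central does not hold: the saddle point is early.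

Does charge move between the two molecules on the way up? In the calculation partner A has given up 0.17 e of charge at the transition state, and partner B has taken up 0.17 e of charge at the transition state.

What remains is the height of the saddle point, and an energy needs its convention stated: what follows is electronic energy at ωB97M-V/def2-TZVP on geometries from B3LYP-D3(BJ)/def2-SVP in the gas phase wherever nothing else is named, with each barrier counted from the separated molecules. What does it cost each molecule to reach its shape there? Bending takes 20.5 kcal/mol of electronic energy to distort partner A into its transition-state shape at B3LYP-D3(BJ)/def2-SVP in the gas phase. The other molecule needs 13.4 kcal/mol of electronic energy to distort partner B into its transition-state shape at B3LYP-D3(BJ)/def2-SVP in the gas phase. Against these costs stands an electronic interaction energy of -24.6 kcal/mol between the two distorted partners at the transition state at B3LYP-D3(BJ)/def2-SVP in the gas phase. The geometry method by itself yields a barrier of 9.4 kcal/mol in electronic energy above the separated molecules at B3LYP-D3(BJ)/def2-SVP in the gas phase. The end of the path is marked by a reaction energy of -27.5 kcal/mol in electronic energy between the separate, relaxed molecules of the two sides at ωB97M-V/def2-TZVP//B3LYP-D3(BJ)/def2-SVP in the gas phase. The climb itself comes out as a barrier of 14.2 kcal/mol in electronic energy above the separated molecules at ωB97M-V/def2-TZVP//B3LYP-D3(BJ)/def2-SVP in the gas phase. For this height, the blind forecast of 16.0 kcal/mol for the barrier in electronic energy above the separated molecules at ωB97M-V/def2-TZVP//B3LYP-D3(BJ)/def2-SVP in the gas phase came out 1.8 kcal/mol too high, which counts as a hit.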